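In `[CH2:8]=[NH+:1][CH2-:7].Clc1ccc([C:4]#[CH:5])cc1>>Clc1ccc([C:4]2=[CH:5][CH2:8][NH:1][CH2:7]2)cc1`, a para-chlorophenyl group sits on C4 of the alkyne and a single hydrogen on C5, while C7 and C8 of the other reactant are each a methylene end. As drawn, from left to right, this step is a 1,3-dipolar cycloaddition of an azomethine ylide to an alkyne. The ylide, `[CH2:8]=[NH+:1][CH2-:7]`, is an open chain of three atoms, with a formal positive charge on N1, which bears one hydrogen, and a formal negative charge on C7; C8-N1 is drawn as a double bond. The alkyne, `Clc1ccc([C:4]#[CH:5])cc1`, is a terminal one, with a triple bond between C4 and C5. The product side holds one molecule, `Clc1ccc([C:4]2=[CH:5][CH2:8][NH:1][CH2:7]2)cc1`, a neutral five-membered ring of four carbons and one nitrogen. Two bonds form. C8-C5 joins the methylene end that was doubly bonded to nitrogen to the hydrogen-bearing alkyne carbon. C7-C4 joins the methylene end drawn with the negative charge to the carbon that bears the para-chlorophenyl group. C8-N1 drops to a single bond, and C5-C4 drops from a triple to a double bond, the one double bond of the ring. The formal charges on N1 and C7 are absent from the product, in which N1 is a neutral secondary amine nitrogen. A single level serves throughout, B3LYP-D3(BJ)/def2-SVP in the gas phase, for geometries and harmonic frequencies too; the class is one in which two molecules become one; each reaction energy is the difference between the separate, relaxed molecules of the two sides: what the product side has, less what the reactant side has. This step's reaction energy: -83.3 kcal/mol in electronic energy, -77.4 kcal/mol with zero-point energy; the correction is +5.9 kcal/mol. Zero-point energy is what vibrations hold even at absolute zero; two molecules end as one, so free motion has turned into further vibrations, and the product side holds more zero-point energy. Whatever the class, over 22,029 computed steps in which two molecules become one, the largest with 28 non-hydrogen atoms, the median of the corrections is +4.5 kcal/mol and four in five fall between +3.4 kcal/mol and +5.6 kcal/mol; a step of an unknown class can go by this: add 4.5 kcal/mol to its electronic reaction energy, give or take 1.1 kcal/mol. That margin comes from the classes counted, most of them cycloadditions, and holds less often outside them. +4.8 kcal/mol is the median correction of 482 counted steps of this one class; four in five of them lie from +4.2 kcal/mol to +5.8 kcal/mol; this step lies over that range. The reaction energy with zero-point energy of a further step of this class is estimated by its electronic reaction energy plus 4.8 kcal/mol, the margin being 1.0 kcal/mol, as far as that range reaches from the median; the margins told here describe the correction's spread, not the reaction energy's accuracy. Here the rule by the count of molecules yields -78.8 kcal/mol and the calculation -77.4 kcal/mol: a gap of 1.4 kcal/mol, outside that rule's margin of 1.1 kcal/mol. The class's rule on this step: -83.3 kcal/mol plus 4.8 kcal/mol gives -78.5 kcal/mol, 1.1 kcal/mol from the computed -77.4 kcal/mol, outside the class's margin of 1.0 kcal/mol; of the two the class's rule lands nearer.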